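`CC(C)O/[CH:3]=[CH:7]\[CH2:6][O:5][C:4]#[N:2]>>CC(C)O[C@@H:3]([CH:7]=[CH2:6])[N:2]=[C:4]=[O:5]`

`CC(=O)O/[CH:3]=[CH:7]\[CH2:6][O:5][C:4]#[N:2]>>CC(=O)O[C@H:3]([CH:7]=[CH2:6])[N:2]=[C:4]=[O:5]`

Read from left to right, both reactions drawn here are of one class: each is a [3,3]-sigmatropic rearrangement of an allylic cyanate or thiocyanate to an isocyanate or isothiocyanate.

The single change between the two structures is the group on C3: the isopropoxy member carries an isopropoxy group there, and the acetoxy member carries an acetoxy group. The rest of the reactant is the same in both. C3 is joined by a double bond to C7, and C7 is bonded to the methylene carbon C6. C6 bears O5 of the cyanate group, in which O5 is bonded to C4 and C4 is joined by a triple bond to N2. In both reactions the N2-C3 bond forms and the O5-C6 bond breaks. The reacting atoms make up a ring of six atoms at the transition state. In the same step, C3-C7 drops to a single bond, C6-C7 rises to a double bond, N2-C4 drops to a double bond, and C4-O5 rises to a double bond. The varied group is bonded through its oxygen directly to C3, an atom that gains a bond in the reaction. Each product is an isocyanate: C3 bears the varied group, N2 of the isocyanate group and a vinyl group made up of C7 and C6.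

The level B3LYP-D3(BJ)/def2-SVP and the gas phase hold for every barrier here; the geometries come from B3LYP-D3(BJ)/def2-SVP for both kinds of energy, the harmonic frequencies from the same level; a barrier means, for both members, the height above the reactant at its lowest located minimum; which barrier is the lower is said only for gaps over 1.0 kcal/mol; the free energies are for 298.15 K, each molecule taken as an ideal gas at 1 atm.

In electronic energy, the isopropoxy member has a barrier of 9.3 kcal/mol and the acetoxy member one of 14.3 kcal/mol; between the two lies a gap of 5.0 kcal/mol, the isopropoxy member being the lower.

The barriers in free energy are 8.7 kcal/mol for the isopropoxy member and 13.3 kcal/mol for the acetoxy member; the isopropoxy member's is the lower by 4.6 kcal/mol.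

From electronic energy to free energy the isopropoxy member's barrier moves by -0.6 kcal/mol and the acetoxy member's by -1.0 kcal/mol: the gap (the acetoxy member's barrier less the isopropoxy member's) goes from +5.0 kcal/mol to +4.6 kcal/mol and so moves by 0.4 kcal/mol.

Across 206 counted pairs of 148 reactions in this class, a single barrier moves by a median of 0.6 kcal/mol, the gap of a pair by a median of 0.4 kcal/mol, signs left aside; eight of ten gaps keep within 1.1 kcal/mol; the order that is called in electronic energy, in 141 pairs, stands in free energy in 125, is turned round in none and is too close to call in 16; this pair is one of those counted.

If a further pair of this class is in question, the gap in electronic energy carries over to free energy as it is, within 1.1 kcal/mol in eight cases of ten; a single barrier moves further, though by less than twice as much: 0.6 kcal/mol in the median against 0.4 kcal/mol; these numbers leave aside how near the harmonic treatment comes to the truth.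

This pair's gap moves by 0.4 kcal/mol, within the 1.1 kcal/mol that eight of ten keep; the order of the two holds, with the isopropoxy member the lower in electronic energy as in free energy.

How often such an estimate holds was counted on some computed cases of the class; for further cases it may hold less often.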